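The bonds to be made and broken carry their atom labels in the reaction as drawn: `O[CH2:5]O.N=[C:3]=[N:4]CN>>[H]/N=[C:3](/[NH:4]CN)[CH:5](O)O`. What changes in this step is this: a carbon-carbon bond forms, a hydrogen-nitrogen bond forms, a carbon-hydrogen bond breaks and a carbon-nitrogen double bond becomes a single bond; the class of this step holds steps that start from two molecules, taken from a public data set and computed anew, that share one pattern of such changes with it. The sorting looks at the changing bonds and at which of them share an atom, at nothing beyond in the molecules; the members hold up to 10 non-hydrogen atoms.

One reactant, `O[CH2:5]O`, is methanediol: its carbon C5 bears two hydroxyl groups and two hydrogens, one of them named H5. The other, `N=[C:3]=[N:4]CN`, is a carbodiimide. Its central carbon C3 bears no hydrogen and stands between two nitrogens, each joined to it by a double bond. One of these is an imino nitrogen with a single hydrogen; the other is N4, which bears an aminomethyl group. That group is joined to N4 through its methylene carbon and ends in a primary amino group. The reacting hydrogen H5 starts on C5, and its new partner is N4, two atoms away from C5 once C3 is bonded to it. C5-H5 breaks, C5-C3 forms, N4-H5 forms, and N4-C3 drops to a single bond. At the saddle point the reacting atoms C3, N4, H5 and C5 form a ring of four atoms. In the product, `[H]/N=[C:3](/[NH:4]CN)[CH:5](O)O`, C3 bears C5, N4 and the imino nitrogen; N4 bears the former H5 and the aminomethyl group; C5 bears two hydroxyl groups and one hydrogen.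

The geometries come from B3LYP-D3(BJ)/def2-SVP; the barriers, electronic energies in the gas phase, count from the separated molecules. This step's barrier reads 76.1 kcal/mol at B3LYP/def2-SVP and 71.7 kcal/mol at B3LYP-D3(BJ)/def2-SVP, a move by -4.4 kcal/mol. In its class, 76 steps computed alike, the same change comes to -4.4 kcal/mol in the median and to between -6.0 kcal/mol and -3.3 kcal/mol in eight of ten: this step lies inside that span. The rule to carry over to a next step of this class computed alike: barrier at B3LYP/def2-SVP plus the class's median gives the barrier at B3LYP-D3(BJ)/def2-SVP, within 1.6 kcal/mol for eight of ten or more of the steps counted. This step's own barriers, 76.1 kcal/mol at B3LYP/def2-SVP and 71.7 kcal/mol at B3LYP-D3(BJ)/def2-SVP, differ by 4.4 kcal/mol; the class's median added gives a sum of 71.7 kcal/mol, 0.0 kcal/mol away: within the allowance. The 76 steps counted include this step.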